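In `[CH:7]#[N+:3][NH-:5].CO/[CH:1]=[CH:2]/C>>CO[C@@H:1]1[CH:7]=[N:3][NH:5][C@H:2]1C` two bonds have to be made, C7-C1 and N5-C2, and neither partner gives up an atom. C7-C1 joins the carbon end of `[CH:7]#[N+:3][NH-:5]` to the carbon of `C/[CH:2]=[CH:1]/OC` that bears the methoxy group. N5-C2 joins the nitrogen end of the same molecule to the carbon that bears the methyl group. Of the two ways of pairing the ends, the reaction as drawn is this one. No bond is marked to break outright, and the new bonds are paid for by drawn multiple bonds. C7-N3, drawn as a triple bond in the reactant, drops to a double bond, and C1-C2 drops to a single bond. The chain C7, N3, N5 carries formal charges as drawn: positive on N3 and negative on N5. C7 and N5 each bear one hydrogen, and each keeps it in the product. Neither nitrogen carries a formal charge in the product, and N3 and N5 remain neighbours there. Walking round the drawn product from C1 leads through C7, N3, N5 and C2 and back to C1, a five-membered ring. In that ring C7 and N3 share the double bond, N5 bears its hydrogen, C1 bears the methoxy group and C2 the methyl group. The methoxy and methyl groups stand trans across the double bond of the drawn reactant, and they stand trans on the ring of the drawn product, where C1 and C2 are stereocentres. At the saddle point the reacting atoms form a ring of five atoms, and both new bonds belong to this same step.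

Each number in a solvent rests on single points at the gas-phase geometries, in electronic energy at B3LYP-D3(BJ)/def2-SVP, and is set against the gas phase; the barrier is counted from the complex of the two partners; up to 0.5 kcal/mol counts as about the same. For the making of C7-C1 and N5-C2 the calculation gives a barrier of 15.2 kcal/mol in the gas phase. Acetonitrile raises the barrier by 1.1 kcal/mol in the conductor-like model and raises it by 0.6 kcal/mol in SMD. Toluene raises the barrier by 0.6 kcal/mol in the conductor-like model and leaves it unchanged to the tenth of a kcal/mol in SMD: the second counts as about the same as in the gas phase. Between the two solvents in the conductor-like model the barrier differs by 0.5 kcal/mol, which counts as about the same. Charges are IAO charges. The labelled atoms are C7, N3 and N5 of the one partner and C1 and C2 of the other; at them C7-C1 and N5-C2 form, C7-N3 drops to a double bond and C1-C2 drops to a single bond. The labelled atoms bear 0.25 e less charge, whatever its sign, at the transition state than at the reactant end of the path. Take 100 steps computed alike whose labelled atoms bear over 0.10 e less charge, signs aside, at the transition state: acetonitrile in the conductor-like model lowers the barrier in 31 of them, leaves it about the same in 36 and raises it in 33; this step is among the 33 with the higher barrier; in SMD acetonitrile raises this step's barrier.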